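What barrier does the step `C[C:3](C)([C:6](=O)O)/[CH:7]=[NH+:9]\[CH2-:5]>>C[C:3](C)=[CH:7][NH:9][CH2:5][C:6](=O)O` carry in two kinds of calculation, and what is to be allowed for on a next step of its class? A class here gathers steps in which the same bonds change; in this step a carbon-carbon bond forms, a carbon-carbon bond breaks, a carbon-carbon single bond becomes a double bond and a carbon-nitrogen double bond becomes a single bond; its fellow members are steps that start from one molecule, from a public data set, recomputed here. In the steps of one class the same bonds change and the same ones share an atom; the members have at most 9 non-hydrogen atoms.

The bond C5-C6 has to be made and the bond C6-C3 has to be broken. The reactant is one open-chain molecule, neutral overall, with a formal positive charge on N9 and a formal negative charge on C5. C6 is the carbon of a carboxylic acid group and stands on C3. C3 is a quaternary carbon bearing two methyl groups, C6 and C7. C7 bears one hydrogen and is double-bonded to N9, and N9 bears one hydrogen and the methylene end C5. At the saddle point, C3, C6, C5, N9 and C7 form a ring of five atoms. In the product, C5-C6 is the new bond, and C5 is a methylene group between N9 and the acid carbon. C3-C7 rises to a double bond, with C3 as its dimethyl-substituted end. N9-C7 drops to a single bond, and N9 is a neutral amine nitrogen, with both formal charges gone.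

Gas phase, electronic energies, barriers from the minimum at the reactant end of the path; the geometries come from B3LYP-D3(BJ)/def2-SVP. From B3LYP-D3(BJ)/def2-SVP to ωB97M-V/def2-TZVP this step's barrier goes from 16.6 kcal/mol to 14.3 kcal/mol: by -2.3 kcal/mol. Eight of ten of the 38 steps of its class computed alike show a move between -3.6 kcal/mol and +3.0 kcal/mol, with a median of +0.7 kcal/mol: this step lies inside that span. The class moves by +0.7 kcal/mol in the median, by less than its allowance; on a single step the median may help or not; for a next step of this class computed alike, add the class's median to its barrier at B3LYP-D3(BJ)/def2-SVP and allow 4.3 kcal/mol either way for the barrier at ωB97M-V/def2-TZVP: in the class itself that held for eight of ten or more of the steps. Taken as it is, this step's barrier at B3LYP-D3(BJ)/def2-SVP misses the one at ωB97M-V/def2-TZVP by 2.3 kcal/mol; the class's median added gives a sum of 17.3 kcal/mol, 3.0 kcal/mol away: within the allowance; on this step the median added makes the miss larger, not smaller. This step is itself among the 38 steps counted.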